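In `COC(=O)[C:4]1=[C:1](C(F)(F)F)[C@H:9]2[CH:5]=[CH:3][C@@H:8]1[CH2:6][CH2:10]2` the ester group sits on C4 and the trifluoromethyl group on C1, the two ends of the C1-C4 double bond. C1 is joined to the bridgehead C9 and C4 to the bridgehead C8. The C3-C5 double bond links the two bridgeheads on one side, and the two-carbon bridge of C6 and C10 links them on the other. The step as drawn is `COC(=O)[C:4]1=[C:1](C(F)(F)F)[C@H:9]2[CH:5]=[CH:3][C@@H:8]1[CH2:6][CH2:10]2>>COC(=O)[c:4]1[c:1](C(F)(F)F)[cH:9][cH:5][cH:3][cH:8]1.[CH2:6]=[CH2:10]`. As drawn, from left to right, this step is a retro-Diels-Alder loss of an alkene from a bicyclooctadiene to an arene. Two bonds break, C9-C10 and C8-C6. C6 and C10 depart as `C=C`, and the remaining ring with its two groups is `COC(=O)c1ccccc1C(F)(F)F`.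

The forecaster reasoned that the gain of a benzene ring would more than pay for the two broken single bonds. The reaction energy should therefore be negative. The two substituents were thought to make little difference to that balance. The forecaster pictured a roughly synchronous shift of six electrons through the breaking bonds. The developing benzene sextet should stabilise the transition state and bring the barrier below that of an alkene loss that forms no such ring. The forecaster judged that the ester and trifluoromethyl groups would change the barrier only slightly.

What follows is electronic energy at ωB97M-V/def2-TZVP on geometries from B3LYP-D3(BJ)/def2-SVP in the gas phase wherever nothing else is named, with each barrier counted from the reactant at its lowest located minimum. The saddle point stands behind a 34.8 kcal/mol barrier in electronic energy above the reactant at its lowest located minimum at ωB97M-V/def2-TZVP//B3LYP-D3(BJ)/def2-SVP in the gas phase. On the height of this climb, the blind forecast of 32.0 kcal/mol for the barrier in electronic energy above the reactant at its lowest located minimum at ωB97M-V/def2-TZVP//B3LYP-D3(BJ)/def2-SVP in the gas phase was 2.8 kcal/mol too low.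

Zero-point energy comes next, and with it the step has a 32.1 kcal/mol barrier in electronic energy with zero-point energy above the reactant at its lowest located minimum at ωB97M-V/def2-TZVP//B3LYP-D3(BJ)/def2-SVP in the gas phase. Enthalpy brings a 32.4 kcal/mol barrier in enthalpy above the reactant at its lowest located minimum at ωB97M-V/def2-TZVP//B3LYP-D3(BJ)/def2-SVP in the gas phase. The free energy of activation is the free-energy difference between the saddle point and the reactant at a given temperature and standard state, the quantity that enters a rate expression. The calculation arrives at a 32.2 kcal/mol barrier in free energy (harmonic, 1 atm) above the reactant at its lowest located minimum at ωB97M-V/def2-TZVP//B3LYP-D3(BJ)/def2-SVP in the gas phase. Going from electronic energy to free energy (harmonic, 1 atm) at B3LYP-D3(BJ)/def2-SVP in the gas phase lowers the barrier, counted from the reactant at its lowest located minimum, by 2.6 kcal/mol. Treating the low modes after Grimme gives a 31.9 kcal/mol barrier in free energy (low modes after Grimme, 1 atm) above the reactant at its lowest located minimum at ωB97M-V/def2-TZVP//B3LYP-D3(BJ)/def2-SVP in the gas phase. Changing the standard state gives a 32.2 kcal/mol barrier in free energy (harmonic, 1 M) above the reactant at its lowest located minimum at ωB97M-V/def2-TZVP//B3LYP-D3(BJ)/def2-SVP in the gas phase and, with the low modes after Grimme, a 31.9 kcal/mol barrier in free energy (low modes after Grimme, 1 M) above the reactant at its lowest located minimum at ωB97M-V/def2-TZVP//B3LYP-D3(BJ)/def2-SVP in the gas phase.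

All these counts start from the reactant at its lowest located minimum. The minimum at the reactant end of the path serves as a starting point of its own, and from it the step has a 34.8 kcal/mol barrier in electronic energy above the minimum at the reactant end of the path at ωB97M-V/def2-TZVP//B3LYP-D3(BJ)/def2-SVP in the gas phase.

The path ends in a reaction energy in electronic energy between the minima at the two ends of the path at ωB97M-V/def2-TZVP//B3LYP-D3(BJ)/def2-SVP in the gas phase that comes to 1.0 kcal/mol. The same two minima show a reaction energy in electronic energy between the minima at the two ends of the path at B3LYP-D3(BJ)/def2-SVP in the gas phase that comes to -4.3 kcal/mol. Separation of the products brings a reaction energy in electronic energy between the separate, relaxed molecules of the two sides at ωB97M-V/def2-TZVP//B3LYP-D3(BJ)/def2-SVP in the gas phase that comes to 4.5 kcal/mol. The blind forecast of -25.0 kcal/mol for the reaction energy in electronic energy between the separate, relaxed molecules of the two sides at ωB97M-V/def2-TZVP//B3LYP-D3(BJ)/def2-SVP in the gas phase was 29.5 kcal/mol too low.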